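In the reaction `C[NH:3][CH:7]([OH:1])[C:6](=O)[CH:10]=[O:9]>>O=[C:6]=[CH:10][OH:9].C[NH:3][CH:7]=[O:1]`, one open-chain molecule holds three reacting carbons in a row, and each bears a different oxygen group. C7 is a hemiaminal carbon: it carries the hydroxyl group O1-H1, the methylamino nitrogen N3 and one hydrogen. Its neighbour C6 is a ketone carbon, and the next carbon along the chain, C10, is an aldehyde carbon with the oxygen O9 and one hydrogen. In this step a hydrogen-oxygen bond forms, a carbon-carbon bond breaks, a hydrogen-oxygen bond breaks, a carbon-carbon single bond becomes a double bond, a carbon-oxygen single bond becomes a double bond and a carbon-oxygen double bond becomes a single bond; the steps of its class, steps that start from one molecule, taken from two public data sets and computed anew, all share this pattern of bonds between the same elements. The sorting looks at the changing bonds and at which of them share an atom, at nothing beyond in the molecule; the members hold up to 10 non-hydrogen atoms. Hydrogen H1 starts on the hydroxyl oxygen O1 and ends on the aldehyde oxygen O9: O1-H1 breaks and O9-H1 forms. C6-C7 breaks as well, and this single cut divides the chain into two molecules. C7-O1 rises to a double bond, C10-C6 rises to a double bond, and C10-O9 drops to a single bond. At the saddle point six of the seven named atoms, namely H1, O1, C7, C6, C10 and O9, form a ring, and N3 lies outside it. One product is the formamide `C[NH:3][CH:7]=[O:1]`, in which C7 is a carbonyl carbon bonded to N3. The other is the hydroxyketene `O=[C:6]=[CH:10][OH:9]`, in which C6 bears two double bonds, one of them to C10, and C10 bears the new hydroxyl group O9-H1. Both barriers count from the minimum at the reactant end of the path, at B3LYP-D3(BJ)/def2-SVP, with geometries and harmonic frequencies of that level, as an ideal gas at 298.15 K and 1 atm; in this class one molecule passes through the saddle point. The Gibbs free energy of activation is the electronic barrier plus the changes in zero-point energy and thermal enthalpy, plus the entropy term, which is minus the temperature times the change in entropy. For this step the calculation gives 30.8 kcal/mol in electronic energy and 27.1 kcal/mol in free energy: its correction is -3.7 kcal/mol. By itself the entropy term is -0.1 kcal/mol: on one molecule's way to the saddle point, translation and nearly all rotation stay as they were. 31 of this class's steps give a median correction of -3.6 kcal/mol; their middle four fifths span -4.3 kcal/mol to -1.4 kcal/mol; the step told here lies inside that range. With only the electronic barrier of a further step in hand: take off 3.6 kcal/mol, keep 2.2 kcal/mol as margin; at least four of five counted steps lay inside. Checked on this step itself: 27.2 kcal/mol from the rule, 27.1 kcal/mol from the calculation, a distance of 0.1 kcal/mol, inside the margin. This step's electronic barrier is better taken from ωB97M-V/def2-TZVP, which on the same geometries gives 37.8 kcal/mol.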